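How do these two molecules join, and how high is the barrier on the way?

Let us take it slowly, and begin with the drawing: `COC(=O)[C:3](C)=[N+:8]=[N-:4].C[C:1](C1CC1)=[S:6]>>COC(=O)[C@:3]1(C)[N:8]=[N:4][C@:1](C)(C2CC2)[S:6]1`. Look at the left-hand molecule. C3 carries two groups, a methyl group and the ester group, and a double bond joins it to N8. N8 bears the formal positive charge, and N4, the terminal nitrogen joined to N8, bears the formal negative charge. Now the right-hand molecule. C1 carries a methyl group and a cyclopropyl ring, and a double bond joins it to S6.

Compare these with the right side of the arrow. There S6 is bonded to C3 and to C1, N4 is bonded to N8 and to C1, and the atoms C3, N8, N4, C1 and S6 make up a five-membered ring. The formal charges are gone, and each of C3 and C1 now carries four different groups. The methyl groups, the ester group and the cyclopropyl ring stay on the atoms that carried them. Reading the two sides against each other, two bonds form, C3-S6 and N4-C1. C3-N8 drops to a single bond, and S6-C1 drops to a single bond too.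

As drawn, from left to right, this step is a 1,3-dipolar cycloaddition of a diazo compound to a thiocarbonyl group.

That much comes from the structures. What remains open lies in the path itself, and for that we turn to the calculation. Here the level is B3LYP-D3(BJ)/def2-SVP in the gas phase, energies are told in electronic energy and a barrier is measured from the complex of the two partners, save where something else is named. The bond orders are of Wiberg's kind, in the IAO basis.

Keep your eye on the two new bonds, C3-S6 and N4-C1. 23% of the way along the stretch of the path in which the bonds change, the electronic energy at B3LYP-D3(BJ)/def2-SVP in the gas phase lies 9.3 kcal/mol above the complex of the two partners; C3-S6 measures 2.66 Å (bond order 0.12), N4-C1 measures 2.38 Å (0.15).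

Where does the transition state lie? The transition state is reached at 46% of the stretch of the path in which the bonds change. That saddle point carries, in the calculation, a 12.8 kcal/mol barrier above the complex of the two partners, in electronic energy at B3LYP-D3(BJ)/def2-SVP in the gas phase. Beside it stands a 14.0 kcal/mol barrier above the complex of the two partners, in electronic energy at ωB97M-V/def2-TZVP//B3LYP-D3(BJ)/def2-SVP in the gas phase.

How far have the two forming bonds come at that saddle point? Early or late is judged here by the bond orders: on average the two forming bonds have come 37% of their way at the transition state (early under 40%, late over 60%), which makes it early; the place on the way, in per cent of the stretch, is a second measure.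

And do C3-S6 and N4-C1 change together, or one after the other? Along the path N4-C1 and C3-S6 change together. C3-S6 has made half of its change by 57% of the stretch of the path in which the bonds change, and N4-C1 has made half of its change by 55% of that stretch.

Return to C3-S6 and N4-C1 once more. 73% of the way along the stretch of the path in which the bonds change, the electronic energy at B3LYP-D3(BJ)/def2-SVP in the gas phase lies 5.2 kcal/mol above the complex of the two partners; C3-S6 measures 2.21 Å (bond order 0.67), N4-C1 measures 1.79 Å (0.71). At 73% of that stretch the path is not yet at its end: the energy there lies 17.3 kcal/mol above the minimum at the product end of the path. The calculation gives a -12.1 kcal/mol reaction energy between the minima at the two ends of the path, in electronic energy at B3LYP-D3(BJ)/def2-SVP in the gas phase. This step's reaction energy is better taken from ωB97M-V/def2-TZVP, which on the same geometries gives -21.0 kcal/mol.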